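Acetoxymethyl member: `c1ccc([C:8]([CH:6]=[C:7]=[O:10])=[O:1])cc1.CC(=O)OC[CH:5]=[O:9]>>CC(=O)OC[C@@H:5]1[O:1][C:8](c2ccccc2)=[CH:6][C:7](=[O:10])[O:9]1`. Propyl member: `c1ccc([C:8]([CH:6]=[C:7]=[O:10])=[O:1])cc1.CCC[CH:5]=[O:9]>>CCC[C@H:5]1[O:1][C:8](c2ccccc2)=[CH:6][C:7](=[O:10])[O:9]1`.

The pair shown is made of two reactions of a single class: each time, from left to right as drawn, a [4+2] cycloaddition of an alpha-oxoketene with a carbonyl compound to a 1,3-dioxin-4-one.

The one change between the two structures is the group on C5: an acetoxymethyl group in the acetoxymethyl member, a propyl group in the propyl member. Left-hand side of each: two separate molecules. One is the same alpha-oxoketene in both members, with a phenyl ring on C8, C8 double-bonded to O1 and singly bonded to C6, C6 double-bonded to C7, and C7 double-bonded to O10. The other is an aldehyde with C5 double-bonded to O9. Right-hand side of each: one molecule, built on a six-membered ring with two ring oxygens. Going round that ring, the atoms are C5, O1, C8, C6, C7, O9, and O10 hangs off C7 as a carbonyl oxygen outside the ring.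

New on the right, for both members: O1-C5 and C7-O9, two bonds that form and close the ring. No bond breaks; what is gone is three double bonds. O1-C8, C6-C7 and C5-O9 each drops to a single bond, and C8-C6 rises to a double bond.

The changed group is bonded directly to C5, an atom whose bonds change: the aldehyde carbon on the left, the ring carbon between O1 and O9 on the right. In the acetoxymethyl member its methylene carbon is the point of attachment, with the ester oxygen and the acetyl unit beyond it; in the propyl member the point of attachment is the end carbon of an unbranched three-carbon chain.

Neither the kind of energy nor the level changes: each number is an electronic reaction energy at B3LYP-D3(BJ)/def2-SVP; reactants and products keep their gas-phase structures, and the solvent model is applied to these in a single-point calculation; for both members the reaction energy is taken between the separate, relaxed molecules of the two sides, right-hand side less left-hand side; lower means further towards the negative; at 1.0 kcal/mol or less apart, two reaction energies are too close to call.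

In the gas phase the acetoxymethyl member shows a reaction energy of -33.1 kcal/mol, the propyl member one of -34.1 kcal/mol: too close to call, the difference being 1.0 kcal/mol.

In a conductor-like polarizable continuum model of toluene, -32.0 kcal/mol is computed as the reaction energy of the acetoxymethyl member, -33.2 kcal/mol as that of the propyl member, so that the propyl member lies 1.2 kcal/mol lower.

Run the propyl member's reaction forwards and the acetoxymethyl member's backwards, on paper: the energy of that exchange is the propyl member's reaction energy less the acetoxymethyl member's.

The step from the gas phase to the conductor-like model of toluene changes the reaction energy of the acetoxymethyl member by +1.1 kcal/mol and that of the propyl member by +0.9 kcal/mol; the difference was -1.0 kcal/mol and becomes -1.2 kcal/mol: a change of 0.2 kcal/mol.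

For 824 counted pairs from 468 reactions of the class, signs aside, the median is 0.9 kcal/mol for a reaction energy's shift and 0.3 kcal/mol for a difference's change, and 0.6 kcal/mol bounds the change in eight pairs out of ten; for the 551 pairs that can be ranked in the gas phase, the ranking in the conductor-like model of toluene is the same in 524, reversed in none and too close to call in 27; the pairs counted for the class include this pair.

For one more pair from the class, the difference in the gas phase serves as the estimate in the conductor-like model of toluene, to within 0.6 kcal/mol eight times out of ten; the ranking is kept in 524 of 551 ranked pairs; single reaction energies are shifted at least twice as much, 0.9 kcal/mol against 0.3 kcal/mol in the median; the counts compare one setting with the other and give no verdict on the continuum model.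

This pair: a change of 0.2 kcal/mol in the difference, within the 0.6 kcal/mol that covers eight pairs in ten; in the gas phase no lower member can be named, while in the conductor-like model of toluene the propyl member lies lower.

How often such an estimate holds was counted on some computed cases of the class; for further cases it may hold less often.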